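Which bonds have to be made and broken in `[N-:3]=[N+:4]=[O:7].COC(=O)CC[C:9]#[CH:2]>>COC(=O)CC[c:9]1[o:7][n:4][n:3][cH:2]1`? As drawn, from left to right, this step is a 1,3-dipolar cycloaddition of nitrous oxide to an alkyne. Two bonds form, O7-C9 and N3-C2. What are the two molecules that they join? Nitrous oxide is drawn as a chain of three atoms: N3 at one end with a formal negative charge, N4 in the middle with a formal positive charge, and O7 at the other end. The other molecule is a terminal alkyne: C2 carries a hydrogen, and C9 carries a chain of two methylene groups that ends in a methyl ester. The new bonds give you a five-membered ring of O7, N4, N3, C2 and C9, with the ester chain on C9 and the hydrogen on C2. Does any bond break outright? No: no atom leaves its partner. O7-N4 and N4-N3 are drawn as double bonds in nitrous oxide and C9-C2 as a triple bond in the alkyne, and all three end up as bonds of the ring. The formal charges on N3 and N4 are gone in the product as drawn. Barriers are heights above the separated molecules; barriers are told in electronic energy, at B3LYP-D3(BJ)/def2-SVP; nothing was optimised in a solvent model: the gas-phase geometries are kept, and the energy in such a model is computed on them as they are. The barrier of this step is 24.1 kcal/mol in a conductor-like polarizable continuum model of acetonitrile, 23.0 kcal/mol in the SMD (solvation model based on density) continuum model of acetonitrile, a shift of -1.1 kcal/mol with the change of model. Among the steps counted for the class, 99 in all, the same change of model shifts the barrier by -1.1 kcal/mol in the median, and by -1.2 kcal/mol to -0.7 kcal/mol in eight of ten; this step, itself counted, lies within that span. If a further step of this class is in question, the barrier in the SMD model of acetonitrile is estimated as the one in the conductor-like model of acetonitrile less 1.1 kcal/mol; the margin that goes with the estimate is 0.4 kcal/mol (so far does the span reach from its median); such a margin leaves each model's own error aside. Put to this step, the rule gives 24.1 kcal/mol less 1.1 kcal/mol, or 23.0 kcal/mol: to the tenth the barrier computed in the SMD model of acetonitrile; had nothing been taken off, 1.1 kcal/mol would lie between the two.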